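Question: for the addition of a nitrone to a trifluoromethyl alkyne, how high is the barrier, how long are the two forming bonds at the saddle point, and where on the path does that saddle point lie?

The forecaster could see the drawn structures, the list of bonds that change, and the method and medium that were asked for. It could see no energy, no length and no bond order. The reaction as drawn is `c1ccc([N+:6](=[CH2:3])[O-:9])cc1.FC(F)(F)[C:1]#[CH:7]>>FC(F)(F)[C:1]1=[CH:7][O:9][N:6](c2ccccc2)[CH2:3]1`. To fix the names, partner A is `[CH2:3]=[N+:6]([O-:9])c1ccccc1`, which bears C3, N6 and O9, and partner B is `[CH:7]#[C:1]C(F)(F)F`, which bears C1 and C7. In partner A the methylene carbon C3 is doubly bonded to N6, which bears a formal positive charge and a phenyl ring, and O9 bears the formal negative charge. In partner B the triple bond joins C1, which carries the trifluoromethyl group, to C7, which carries a hydrogen. Two bonds form: C3-C1 is a new bond and O9-C7 is a new bond. They close a ring of five atoms in the product `FC(F)(F)[C:1]1=[CH:7][O:9][N:6](c2ccccc2)[CH2:3]1`. In the drawing C3-N6 drops to a single bond, and the triple bond of the alkyne becomes a double bond inside the ring.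

The forecaster reasoned that the trifluoromethyl group would pull electron density out of the alkyne and bring its empty orbital closer to the filled orbital of the nitrone. It thought that the phenyl group on nitrogen would dampen the reactivity of the nitrone slightly. The forecaster argued that an alkyne should cost somewhat more than an alkene because its linear frame must bend. Out of these points it expected a barrier of middling height above the complex of the two molecules. On the geometry, the forecaster thought that the matching of the frontier orbitals would make the carbon-carbon bond the more developed one, and it expected the carbon-oxygen bond to be formed to a lesser extent. The carbon-carbon distance was therefore expected to be the shorter of the two and the carbon-oxygen distance the longer. The forecaster judged that the reaction would release energy and that the forming bonds would still be long against their final values, so it expected an early transition state.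

Now the calculation, beginning with the geometry. The reacting atoms form a ring of five atoms at the saddle point, which is marked by a single imaginary frequency of 360i cm-1. The optimised structure has C3-C1 at 2.22 Å at the transition state. On this carbon-carbon distance, the forecast of 2.15 Å for C3-C1 came out 0.07 Å too short, which counts as a hit. The second contact stands in the same structure as O9-C7 at 2.12 Å. The forecast of 2.45 Å for O9-C7 came out 0.33 Å too long. For scale, the finished ring shows C3-C1 at 1.51 Å at the product end of the path and O9-C7 at 1.35 Å.

The next question is how much bonding these distances carry. One convention is needed here: by bond order is meant the Wiberg bond order in the IAO basis, by charge the IAO charge, at B3LYP-D3(BJ)/def2-SVP. With that in place, the bond order of C3-C1 at the transition state, 0.31, and that of O9-C7, 0.32, are about the same. Set against the whole change of each bond, C3-C1 stands at 30% of its change in bond order at the transition state, and O9-C7 stands at 26% of its change in bond order. The calculation also assigns a synchronicity of 0.94 at the transition state. The bonds inside the two partners have moved as well, with a bond order of 1.41 for C3-N6 at the transition state and a bond order of 2.49 for C1-C7. As for the flow of charge between the molecules, partner A has given up 0.10 e of charge at the transition state.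

The energies come next, and their convention is stated once: the level is ωB97M-V/def2-TZVP//B3LYP-D3(BJ)/def2-SVP in the gas phase and the energies are given in electronic energy, unless something else is named; a barrier is counted from the complex of the two partners. From the complex to the saddle point the calculation finds a barrier of 11.8 kcal/mol in electronic energy above the complex of the two partners at ωB97M-V/def2-TZVP//B3LYP-D3(BJ)/def2-SVP in the gas phase. Against this number, the blind forecast of 15.0 kcal/mol for the barrier in electronic energy above the complex of the two partners at ωB97M-V/def2-TZVP//B3LYP-D3(BJ)/def2-SVP in the gas phase came out 3.2 kcal/mol too high. Beyond the saddle point the path ends at the ring, with a reaction energy in electronic energy between the minima at the two ends of the path at ωB97M-V/def2-TZVP//B3LYP-D3(BJ)/def2-SVP in the gas phase that comes to -52.5 kcal/mol. What remains is the place of the saddle point on the path, for which the two forming bonds have made 28% of their change in bond order on average at the transition state. The blind forecast that the transition state would be early holds: the transition state is early.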